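Look at the drawn structures with me before anything else: `O=C(Nc1c(c[nH]c(n1)=O)-c1ccc(c(Cl)c1)Cl)c1ccc(-[c:5]2[n:10][n:4][c:6](C)[n:3][n:2]2)cc1.C1[CH:8]=[CH:7]C1>>c1(Cl)ccc(-c2c(NC(=O)c3ccc([C@:5]45[N:2]=[N:3][C@:6]([N:4]=[N:10]4)([C@H:8]4[C@@H:7]5CC4)C)cc3)nc([nH]c2)=O)cc1Cl`

The drawing shows a cycloaddition of an alkene to a tetrazine, as far as the bicycle that still holds nitrogen.

What can you read off this drawing? The substrate carries a six-membered ring with four nitrogens and two carbons. C5 bears the aryl ring, with its amide at the para position, and C6 bears the methyl group. The cyclobutene is a four-membered ring with its double bond between C7 and C8. Two new bonds form, C5-C7 and C6-C8. In the product C7-C8 is a single bond, N4-N10 and N2-N3 are drawn as double bonds, and N10-C5, C5-N2, C6-N4 and C6-N3 are drawn as single bonds.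

Now suppose you had only this drawing. What could you say about the barrier and the new bonds? A forecaster tried exactly that. The forecaster was given the drawings, the bonds that change, the method and what was asked, but no number.

The forecaster reasoned that the tetrazine would act as the electron-poor partner and the alkene as the electron-rich one. It thought the four-membered ring would raise the energy of the alkene and make it easy to bend. The forecaster judged that this alkene would be only moderately activated all the same. It expected the methyl group on C6 to deactivate the tetrazine slightly, and it expected the aryl ring on C5 to offset this to some extent. The forecaster argued that the attraction between the partners in contact would be partly given up, and that this should raise the barrier.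

And the two new bonds? The forecaster expected a slight difference between them because the substitution is unsymmetrical. It reasoned that attack at C6 would leave charge and radical character on C5, where the aryl ring should stabilise it. It thought that pyramidalising C5 would cost conjugation with the aryl ring. The forecaster therefore expected C6-C8 to be somewhat shorter than C5-C7 in the transition structure.

Let us turn to the calculation. The neural network potential OrbMol v2 gave both energies and geometries. The potential was fitted to ωB97M-V/def2-TZVPD. Energies and geometries both include a correction from a small network trained on related steps at the potential's target DFT level. Barriers count from the complex of both partners, as gas-phase electronic energy. Charges and Wiberg bond orders are from GFN2-xTB.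

How high is the saddle point? The calculation gives a barrier of 15.5 kcal/mol. The blind guess of 15.0 kcal/mol for the barrier lay 0.5 kcal/mol too low. A single arrangement and conformer of the partners was followed, and a lower one is not ruled out.

What about the step as a whole? Here you have an energy change of -22.7 kcal/mol from one end of the path to the other.

Now look inside the saddle point. How far have the bonds changed? The two new bonds show a bond order of 0.27 for C5-C7 at the saddle and a bond order of 0.32 for C6-C8. In the cyclobutene you read a bond order of 1.51 for C7-C8. Around the ring atom C5 there is a bond order of 1.24 for N10-C5 and a bond order of 1.23 for C5-N2. Around C6 you find a bond order of 1.23 for C6-N4 and a bond order of 1.22 for C6-N3. Between the nitrogens the computation returns a bond order of 1.54 for N4-N10 and a bond order of 1.54 for N2-N3.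

And the charge on each partner? The substrate has taken up electron density at the saddle point, and the cyclobutene has given up electron density at the saddle point.

Now for the lengths, and take the product as your reference. In the product you find C5-C7 at 1.55 Å at the path's end and C6-C8 at 1.54 Å at the path's end.

What do you see at the saddle point? One new bond appears as C5-C7 at 2.19 Å at the transition state. The guess of 2.28 Å for C5-C7 lay 0.09 Å too long.

And the other one? The optimised structure has C6-C8 measuring 2.11 Å at the saddle point. The guess of 2.20 Å for C6-C8 lay 0.09 Å too long.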